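What could the forecaster see, and what was hidden from it? It had the ring `[O:4]=[C:8]1[NH:6][CH:5]=[CH:1][CH2:2]1`, the two products `[H]/[N:6]=[CH:5]/[CH:1]=[CH2:2]` and `[O+:4]#[C-:8]`, and the list of bonds that change. It had no energy, no length and no bond order. From the drawings alone anyone can read the task of the step: C8 sits in a ring of five atoms between N6 and C2, and it has to leave with O4. C8-C2 breaks. C8-N6 breaks. The four atoms that remain become an open chain in which C2-C1 rises to a double bond, C1-C5 drops to a single bond and C5-N6 rises to a double bond, while in the leaving molecule O4-C8 rises to a triple bond.

How high should the climb be? The forecaster reasoned that two strong bonds to one carbon would have to be given up before the chain and the leaving molecule could pay anything back. It expected a demanding barrier for that reason.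

How long should each breaking bond be at the top? The forecaster argued that the two bonds should differ. It held that the bond to nitrogen would be strengthened by donation of the nitrogen lone pair into the carbonyl group, while the bond to the methylene carbon would be a plain one. It therefore expected the bond to the methylene carbon to be stretched a long way, and it expected the bond to nitrogen to be only moderately elongated.

Where on the path should the top lie? The forecaster thought that the amide would hold the reactant low and that the fragmentation should cost energy. It guessed a late transition state.

What has to be known to test the lengths? The starting values come to hand at once: the calculation gives C8-C2 at 1.54 Å at the reactant end of the path and C8-N6 at 1.39 Å. At the saddle point it gives 2.24 Å for C8-C2 and 1.88 Å for C8-N6 at the transition state. The motion there belongs to a single imaginary frequency of 538i cm-1, and the path has a single stage.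

Lengths say nothing on how much bonding is left, and a measure is needed for that: the bond orders are of Wiberg's kind, in the IAO basis and the charges are IAO charges, at B3LYP-D3(BJ)/def2-SVP. By that measure, the bond order of C8-C2 at the transition state, 0.33, is smaller than that of C8-N6, 0.55. As a share of the way each bond has to go, C8-C2 has made 65% of its change in bond order at the transition state, and C8-N6 has made 53% of its change in bond order. For the pair, on average the two breaking bonds stand at 59% of their change in bond order. The calculation also gives a synchronicity of 0.90 at the transition state.

What of the leaving group itself? The calculation gives a bond order of 2.19 for O4-C8 at the transition state. On the carbonyl carbon it finds C8 with a charge of 0.43 e at the reactant end of the path and then C8 with a charge of 0.19 e at the transition state.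

Now the height, and a convention must be fixed for it: what follows is electronic energy at ωB97M-V/def2-TZVP on geometries from B3LYP-D3(BJ)/def2-SVP in the gas phase wherever nothing else is named, with each barrier counted from the minimum at the reactant end of the path. Does the answer hang on the functional? For this saddle point, on this one geometry the barrier in electronic energy above the minimum at the reactant end of the path in the gas phase comes to 62.1 kcal/mol at B3LYP-D3(BJ)/def2-SVP, 62.7 kcal/mol at M06-2X/def2-TZVP and 63.0 kcal/mol at ωB97M-V/def2-TZVP. The far end of the path lies at a reaction energy of 34.3 kcal/mol in electronic energy between the minima at the two ends of the path at ωB97M-V/def2-TZVP//B3LYP-D3(BJ)/def2-SVP in the gas phase.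

The guesses can now be taken one at a time. On the carbon side of the ring, the blind forecast of 2.20 Å for C8-C2 at the transition state came out 0.04 Å too short, which counts as a hit. On the nitrogen side, the forecast of 1.70 Å for C8-N6 came out 0.18 Å too short. On the place of the saddle point along the path, the blind forecast that the transition state would be late does not hold: this is a central transition state. On the height, the blind forecast of 58.0 kcal/mol for the barrier in electronic energy above the minimum at the reactant end of the path at ωB97M-V/def2-TZVP//B3LYP-D3(BJ)/def2-SVP in the gas phase came out 5.0 kcal/mol too low.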